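What can be read off the drawing alone? In the reactant `C/[C:1](=[CH:6]\N)[CH2:8][CH:4]=O`, C1 carries a methyl group and is joined by a double bond to C6, which bears an amino group. C1 is also joined to the methylene carbon C8, and C8 holds the formyl carbon C4. In the product `C[C:1]([CH:6](N)[CH:4]=O)=[CH2:8]`, the formyl carbon sits on C6, next to the amino group, and C8 is a terminal methylene end. So the new bond is C4-C6, the bond C8-C4 is lost, C8-C1 rises to a double bond, and C1-C6 drops to a single bond. The reacting atoms C1, C6, C4 and C8 make up a ring of four atoms at the transition state.

What would one expect from that much? The forecaster reasoned that a carbon shift through so small a ring should meet a high barrier. It reasoned that the amino nitrogen could push electron density toward C1 and C8 as the old bond stretches, and that the formyl group could take up negative charge. The forecaster concluded that this help should bring the barrier below that of an unassisted shift. The forecaster inferred that the cleavage of C8-C4 should run ahead of the making of C4-C6. It therefore expected a path in two stages through a single transition state, with cleavage in the opening stage and bond making in the closing one. The forecaster pictured the transition state as central, with the formyl carbon hovering between its old and its new partner.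

Before any number is trusted, what does it refer to? On the energies: unless something else is named, an energy here is an electronic energy at B3LYP-D3(BJ)/def2-SVP in the gas phase, and a barrier is counted from the minimum at the reactant end of the path. On the bonds, the bond orders are of Wiberg's kind, in the IAO basis.

Where does the formyl carbon stand at the top of the path, and what does each of its two bonds amount to there? In the calculation, 49% into the stretch of the path in which the bonds change, the electronic energy at B3LYP-D3(BJ)/def2-SVP in the gas phase stands at 63.7 kcal/mol above the minimum at the reactant end of the path; C4-C6 is 2.02 Å long (bond order 0.44), C8-C4 is 2.03 Å long (0.46). The location of the saddle point is thereby fixed: the transition state comes at 49% of the stretch of the path in which the bonds change. As to that position, the blind forecast that the transition state would be central holds: judged by how far the bond changes have come, the transition state is central.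

How high is the climb? The path's own top corresponds to a 63.7 kcal/mol barrier in electronic energy above the minimum at the reactant end of the path at B3LYP-D3(BJ)/def2-SVP in the gas phase. A single-point check on the same geometry yields a 64.6 kcal/mol barrier in electronic energy above the minimum at the reactant end of the path at ωB97M-V/def2-TZVP//B3LYP-D3(BJ)/def2-SVP in the gas phase. The blind forecast of 42.0 kcal/mol for the barrier in electronic energy above the minimum at the reactant end of the path at B3LYP-D3(BJ)/def2-SVP in the gas phase was 21.7 kcal/mol too low.

What has to be known about the sequence is where each of the two bonds passes its midpoint. The computed bond orders say that C8-C4 reaches half of its change at 47% of the stretch of the path in which the bonds change, and that C4-C6 reaches half of its change at 51% of that stretch. Concerning the sequence, the blind forecast that C8-C4 would change before C4-C6 along the path stays open: the calculation does not settle it.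

Beyond the saddle point the thing to look at is again the pair of distances from C4, now on the product side. There, 73% into the stretch of the path in which the bonds change, the electronic energy at B3LYP-D3(BJ)/def2-SVP in the gas phase stands at 45.9 kcal/mol above the minimum at the reactant end of the path; C4-C6 is 1.81 Å long (bond order 0.76), C8-C4 is 2.25 Å long (0.18).

One question remains, the number of stages. On that count, the blind forecast that the path would run in two stages does not hold: along the path the bonds change in one stage.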